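`CC(C)C[C-:6]([C:3](C)=[CH2:1])[N+:8](C)=[CH2:4]`

As drawn, an isobutyl group sits on the negatively charged carbon C6, a methyl group on the neighbouring vinyl carbon C3, and another methyl group on the positively charged nitrogen N8: `CC(C)C[C-:6]([C:3](C)=[CH2:1])[N+:8](C)=[CH2:4]>>CC(C)C[C:6]1=[C:3](C)[CH2:1][CH2:4][N:8]1C`.

The step drawn here, read from left to right, is a 1,5-electrocyclisation of a C-vinyl azomethine ylide.

On the left stands `[CH2:1]=[C:3](C)[C-:6](CC(C)C)[N+:8](=[CH2:4])C`, an open chain running C1, C3, C6, N8, C4, with its two formal charges on neighbouring atoms and no net charge. The two chain ends, C1 and C4, are both methylene carbons; C1 is double-bonded to C3, and C4 to N8. On the right stands `C[C:3]1=[C:6](CC(C)C)[N:8](C)[CH2:4][CH2:1]1`, a neutral five-membered ring with one nitrogen atom and one carbon-carbon double bond. The one new bond is C4-C1, between the two methylene ends, and it closes the ring. No bond between two atoms is gone. C3-C1 drops to a single bond, N8-C4 drops to a single bond, and C6-C3 rises to a double bond. The ring double bond carries no hydrogen at either end: the isobutyl group and N8 stand on C6, the methyl group and C1 on C3. The product is a cyclic enamine, with the uncharged N8 bonded directly to the double-bond carbon C6.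

The comparison is of electronic energies in the gas phase; reaction energies are differences between the reactant and the product, each at its lowest located minimum; the geometries come from B3LYP-D3(BJ)/def2-SVP and stay the same at both levels.

The reaction energy of this step is -45.4 kcal/mol at B3LYP-D3(BJ)/def2-SVP, -51.7 kcal/mol at ωB97M-V/def2-TZVP: the reaction energy shifts by -6.3 kcal/mol.

In this class, with 169 steps counted, the median shift is -6.9 kcal/mol and eight of ten fall between -8.1 kcal/mol and -4.1 kcal/mol; this step, one of those counted, lies inside that span.

For a further step in this class, take 6.9 kcal/mol off the value at B3LYP-D3(BJ)/def2-SVP, and the result estimates that step's reaction energy at ωB97M-V/def2-TZVP, give or take 2.8 kcal/mol (how far that span reaches from its median); that margin is on the change of level alone.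

Applied to this step, the rule turns -45.4 kcal/mol into -52.3 kcal/mol (less 6.9 kcal/mol); the calculation at ωB97M-V/def2-TZVP has -51.7 kcal/mol; the two values lie 0.6 kcal/mol apart, inside the margin; the rule aside, 6.3 kcal/mol separates the value at B3LYP-D3(BJ)/def2-SVP from the value at ωB97M-V/def2-TZVP.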